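The problem as it is set: the reaction `C=[N:2][CH:6](C)[CH2:7][C:5]#N>>C=[N:2][C:5]#N.C[CH:6]=[CH2:7]` splits the single reactant `C=NC(C)CC#N` into the two products `C=NC#N` and `C=CC`. How high is the barrier, and what is the reaction energy? On the convention of the answer: what follows is electronic energy at B3LYP-D3/TZVP in the gas phase wherever nothing else is named, with each barrier counted from the reactant as the data set optimised it on its own. The RGD1 data set reports no path followed from this saddle point at a DFT level; it assigned the saddle point to this reaction with a trained classifier; the energies, at B3LYP-D3/TZVP, are the set's own, and the bond orders and charges are ours, at B3LYP-D3(BJ)/def2-SVP on the set's geometries.

The solution begins with the drawn structures. In the reactant the imine nitrogen N2 is bonded to C6, which bears a methyl group; C6 is bonded to the methylene carbon C7, and C7 carries the cyano carbon C5. In the products N2 is bonded directly to C5, and C6 and C7 belong to the alkene. Three bonds therefore change as drawn: N2-C5 forms, C7-C5 breaks, and C6-N2 breaks. C6-C7, single in the reactant, rises to a double bond in the alkene. No hydrogen changes its place. The four reacting atoms N2, C6, C7 and C5 form a ring of four atoms at the transition state, and the cyano group is handed from carbon to nitrogen within that ring.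

The questions to settle are how stretched the two breaking bonds are at the saddle point and what the four-membered arrangement costs. The forecaster reasoned that the linear cyano carbon could be bonded in part to both C7 and N2 at once. It reasoned that the group could take up negative charge as C7-C5 breaks, so that this bond should be the longer of the two breaking bonds. The forecaster thought that the methyl group on C6 would support cationic character there as C6-N2 loosens. The forecaster judged a four-membered ring with two sigma bonds breaking and one forming to be intrinsically costly, but it expected a barrier that would be high without being extreme.

For the geometry of the ring, the calculation gives lengths of 1.49 Å for N2-C5 and 1.69 Å for C7-C5 and 2.04 Å for C6-N2 at the transition state. On the carbon-nitrogen bond that breaks: the forecast of 2.05 Å for C6-N2 was 0.01 Å too long, which counts as a hit. On the carbon-carbon bond that breaks: the forecast of 2.15 Å for C7-C5 was 0.46 Å too long.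

How far each bond has changed is a matter of bond orders, and here the bond orders are of Wiberg's kind, in the IAO basis and the charges are IAO charges, at B3LYP-D3(BJ)/def2-SVP on the data set's geometries. The calculation gives N2-C5 with a bond order of 0.89 at the transition state and C6-C7 with a bond order of 1.19. For the two breaking bonds, the bond order of C6-N2 at the transition state, 0.44, is smaller than that of C7-C5, 0.69. In shares of the whole change, N2-C5 has made 71% of its change in bond order at the transition state, and C7-C5 has made 35% of its change in bond order. For the third bond, C6-N2 has made 56% of its change in bond order. On the transfer of the cyano carbon itself: at the transition state, C7-C5 is less advanced than N2-C5. Over the whole ring, the three forming and breaking bonds have made 54% of their change in bond order on average at the transition state, and the saddle point is central.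

The question of charge on the ring atoms comes next. The calculation finds -0.33 e on C7 at the transition state and 0.01 e on C6. The two partners of the new bond carry 0.16 e on C5 and -0.17 e on N2.

What remains is the cost. The calculation gives a 74.0 kcal/mol barrier in electronic energy at B3LYP-D3/TZVP in the gas phase (above the reactant as the data set optimised it on its own). On the height of the barrier: the blind forecast of 55.0 kcal/mol for the barrier in electronic energy at B3LYP-D3/TZVP in the gas phase (above the reactant as the data set optimised it on its own) was 19.0 kcal/mol too low. For the balance between the two sides the calculation gives a reaction energy of 28.5 kcal/mol in electronic energy at B3LYP-D3/TZVP in the gas phase (between the molecules of the two sides, each as the data set optimised it on its own). For the back reaction, in which the alkene and the cyanoimine combine, it gives a reverse barrier of 45.6 kcal/mol in electronic energy at B3LYP-D3/TZVP in the gas phase (above the separate products, each as the data set optimised it on its own).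

The answer: a barrier of 74.0 kcal/mol in electronic energy at B3LYP-D3/TZVP in the gas phase (above the reactant as the data set optimised it on its own); a reaction energy of 28.5 kcal/mol in electronic energy at B3LYP-D3/TZVP in the gas phase (between the molecules of the two sides, each as the data set optimised it on its own).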